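`N[C:2]([C@@H]1O[CH2:8]1)=[O:4]`

The two reactants differ in one group only: C2 carries an amino group in `N[C:2](=[O:4])[C@H]1[CH2:8]O1` and a methyl group in `C[C:2](=[O:4])[C@H]1[CH2:8]O1`. C2 is the carbonyl carbon, double-bonded to O4 and attached to one carbon of a three-membered ring made of two carbons and one oxygen. The other ring carbon is C8, and it bears H8. The step, written out for the amino member, is `N[C:2]([C@@H]1O[CH2:8]1)=[O:4]>>N[C-:2]([C@@H]1[O+]=[CH:8]1)[OH:4]`. H8 leaves C8 and arrives at O4. The C8-H8 bond breaks and the O4-H8 bond forms, C2-O4 drops to a single bond, and the bond between C8 and the ring oxygen rises to a double bond. As drawn, the product has a negative formal charge on C2 and a positive one on the ring oxygen. The reacting atoms form a ring of five atoms at the transition state. The varied group therefore sits on an atom whose bond to O4 changes, next to the oxygen that receives H8, and three bonds away from C8.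

What does the exchange do to the barrier? Does the hydrogen stand at a different place between C8 and O4? Where does the step end in each case?

For the energies, the level is ωB97M-V/def2-TZVP//B3LYP-D3(BJ)/def2-SVP in the gas phase and the energies are given in electronic energy, unless something else is named; a barrier is counted from the minimum at the reactant end of the path. At this level, going from the methyl member to the amino member raises the barrier by 4.4 kcal/mol, from 105.7 kcal/mol to 110.1 kcal/mol.

The transition states come next, and here bond orders are Wiberg bond orders in the IAO basis, at B3LYP-D3(BJ)/def2-SVP. O4 is the neighbour of the substituted carbon, and O4-H8 is the bond to ask about at the start. The calculation gives O4-H8 at 1.29 Å at the transition state of the amino member, and O4-H8 has covered 51% of the way to its product bond order. For the methyl member it gives O4-H8 at 1.31 Å at the transition state of the methyl member, and O4-H8 has covered 50% of the way to its product bond order. The bond at the far carbon is then examined. In the amino member the calculation places C8-H8 at 1.51 Å at the transition state of the amino member, and C8-H8 has covered 54% of the way to its product bond order. The methyl member shows C8-H8 at 1.50 Å at the transition state of the methyl member, and C8-H8 has covered 52% of the way to its product bond order. Within each member the two bonds can be set against each other: C8-H8 and O4-H8 are about equally far along at the transition state of the amino member, and at the transition state of the methyl member, C8-H8 and O4-H8 are about equally far along. Along the path as a whole, the calculation finds that the transition state is central in both members. Member against member, at this level the two members are about the same in the O4-H8 distance, the C8-H8 distance, the share of its change in bond order that O4-H8 has made and the share of its change in bond order that C8-H8 has made, all at the transition state.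

The end of the step remains. According to the calculation, the reaction energy in electronic energy between the minima at the two ends of the path at ωB97M-V/def2-TZVP//B3LYP-D3(BJ)/def2-SVP in the gas phase for the methyl member, 74.3 kcal/mol, is lower than that for the amino member, 79.7 kcal/mol. What comes with the lower barrier in this pair?

In this pair the lower barrier at ωB97M-V/def2-TZVP goes with the lower reaction energy between the minima at the two ends of the path.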